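`CC[S+:4]([CH2:9][CH3:8])[CH-:7]CC(C)C`

Look at sulfur first. S4 carries a formal positive charge and three carbon groups: a plain ethyl group, a second ethyl group made of C9 and C8, and C7. Right beside it, C7 carries a formal negative charge and an isobutyl group. Here is the step you are going to follow: `CC[S+:4]([CH2:9][CH3:8])[CH-:7]CC(C)C>>[CH2:8]=[CH2:9].CC[S:4][CH2:7]CC(C)C`.

What has to change? The H8-C8 bond breaks, the H8-C7 bond forms, and the C9-S4 bond breaks, while C8-C9 rises to a double bond. Out come ethylene and a neutral sulfide. The step drawn here, read from left to right, is an alpha',beta elimination of a free sulfonium ylide over five centres, the ylide carbon taking the beta hydrogen, giving an alkene and a sulfide.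

How high should the climb be? The forecaster reasoned that the isobutyl group on C7 would give the carbanion no extra stabilization, and that C7 would then be a strong base and a willing acceptor of H8. It expected the sulfur to depart as a neutral sulfide with good leaving ability. The forecaster thought the angles of the cyclic transition state would add to the cost. The forecaster inferred a barrier from these opposing effects.

And the energy of the whole step? The forecaster reasoned that the ylide would be a high-energy species with its separated charges. It argued that conversion into two closed-shell neutral molecules should make the step clearly exothermic.

Now let us put numbers on it. What follows is electronic energy at ωB97M-V/def2-TZVP on geometries from B3LYP-D3(BJ)/def2-SVP in the gas phase, with each barrier counted from the reactant at its lowest located minimum, wherever nothing else is named. How high is the saddle point? The calculation finds a 20.3 kcal/mol barrier at ωB97M-V/def2-TZVP//B3LYP-D3(BJ)/def2-SVP in the gas phase, in electronic energy, above the reactant at its lowest located minimum. On the climb itself, the blind forecast of 21.0 kcal/mol for the barrier in electronic energy above the reactant at its lowest located minimum at ωB97M-V/def2-TZVP//B3LYP-D3(BJ)/def2-SVP in the gas phase was 0.7 kcal/mol too high, which counts as a hit.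

What is zero-point energy? It is the vibrational energy that a molecule keeps even in its lowest state. With that term included, you arrive at an 18.3 kcal/mol barrier at ωB97M-V/def2-TZVP//B3LYP-D3(BJ)/def2-SVP in the gas phase, in electronic energy with zero-point energy, above the reactant at its lowest located minimum. Take enthalpy next, and the step shows a 17.7 kcal/mol barrier at ωB97M-V/def2-TZVP//B3LYP-D3(BJ)/def2-SVP in the gas phase, in enthalpy, above the reactant at its lowest located minimum. Turn to free energy, and you meet an 18.9 kcal/mol barrier at ωB97M-V/def2-TZVP//B3LYP-D3(BJ)/def2-SVP in the gas phase, in free energy (harmonic, 1 atm), above the reactant at its lowest located minimum. Now treat the low modes after Grimme, and you have an 18.8 kcal/mol barrier at ωB97M-V/def2-TZVP//B3LYP-D3(BJ)/def2-SVP in the gas phase, in free energy (low modes after Grimme, 1 atm), above the reactant at its lowest located minimum. And the standard state? The harmonic treatment offers an 18.9 kcal/mol barrier at ωB97M-V/def2-TZVP//B3LYP-D3(BJ)/def2-SVP in the gas phase, in free energy (harmonic, 1 M), above the reactant at its lowest located minimum. The Grimme treatment offers an 18.8 kcal/mol barrier at ωB97M-V/def2-TZVP//B3LYP-D3(BJ)/def2-SVP in the gas phase, in free energy (low modes after Grimme, 1 M), above the reactant at its lowest located minimum.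

Where does the step lead? The path closes with a -29.9 kcal/mol reaction energy at ωB97M-V/def2-TZVP//B3LYP-D3(BJ)/def2-SVP in the gas phase, in electronic energy, between the minima at the two ends of the path. The same path carries a -32.7 kcal/mol reaction energy at B3LYP-D3(BJ)/def2-SVP in the gas phase, in electronic energy, between the minima at the two ends of the path. The separated molecules give a -25.9 kcal/mol reaction energy at ωB97M-V/def2-TZVP//B3LYP-D3(BJ)/def2-SVP in the gas phase, in electronic energy, between the separate, relaxed molecules of the two sides. The blind forecast of -28.0 kcal/mol for the reaction energy in electronic energy between the separate, relaxed molecules of the two sides at ωB97M-V/def2-TZVP//B3LYP-D3(BJ)/def2-SVP in the gas phase was 2.1 kcal/mol too low.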